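Student: If somebody looks only at the drawn molecules, how close can a guess at this ring closure come to what the calculation gives?

Begin with what the forecaster could see, and what was hidden. It saw the two drawn reactants, the drawn product and the bonds that change, and it knew the method and the medium. It saw no energy, no length and no bond order. Here is the reaction as drawn: `FC(F)(F)c1ccc([N:4]=[N+:7]=[N-:1])cc1.C/[CH:9]=[CH:5]/[N+](=O)[O-]>>C[C@H:9]1[N:1]=[N:7][N:4](c2ccc(C(F)(F)F)cc2)[C@@H:5]1[N+](=O)[O-]`. For names, partner A is `[N-:1]=[N+:7]=[N:4]c1ccc(C(F)(F)F)cc1`, which bears N1, N4 and N7, and partner B is `C/[CH:9]=[CH:5]/[N+](=O)[O-]`, which bears C5 and C9. Reading the structures is free to anyone. The azide chain runs from N4, which carries the aryl ring with its trifluoromethyl group, through N7 to the terminal N1. In the alkene, C5 carries the nitro group and C9 carries the methyl group. N4-C5 forms and N1-C9 forms, so a five-membered ring closes in the product.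

Now the reasoning. The forecaster pictured a single transition state in which both new bonds close the ring. The forecaster reasoned that the nitro group would leave the alkene short of electrons, so that donation would run from the azide into the alkene. It mistook N1 for the strongest donor site, which in an azide is the substituted nitrogen, here N4. It reasoned that C9 would be the site open to attack, since the nitro group was thought to pull density through C5. From this pairing it expected N1-C9 to be the tighter contact at the transition state, and it expected N4-C5 to remain clearly the longer one. Overall bond making was expected to stand roughly midway, so the forecaster concluded that the transition state would be central. For the barrier, the forecaster assumed a moderate process with an entropic cost, and it expected the trifluoromethyl group to weaken the azide as a donor.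

Turn to the calculation, geometry to begin with. As to the course of the path, the path runs in one stage. The optimised saddle point, where the reacting atoms form a ring of five atoms, has N4-C5 measuring 2.12 Å at the transition state. On that contact, the forecast of 2.38 Å for N4-C5 is 0.26 Å longer than the calculated value. The other new contact appears as N1-C9 measuring 2.02 Å. The forecast of 2.08 Å for N1-C9 is 0.06 Å longer than the calculated value and counts as a hit. For scale, the finished ring shows N4-C5 measuring 1.43 Å at the product end of the path and N1-C9 measuring 1.48 Å.

How far have the bonds come at that point? A word on terms is needed here: by bond order is meant the Wiberg bond order in the IAO basis, by charge the IAO charge, at B3LYP-D3(BJ)/def2-SVP. In those terms, N4-C5 has made 32% of its change in bond order at the transition state, and N1-C9 has made 43% of its change in bond order. Put into one figure, on average the two forming bonds stand at 38% of their change in bond order. Regarding the position along the path, the blind forecast that the transition state would be central does not hold: the transition state is early.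

What does it cost to reach this geometry? The convention comes before any energy: what follows is free energy (harmonic, 1 M) at M06-2X/def2-TZVP on geometries from B3LYP-D3(BJ)/def2-SVP in the gas phase wherever nothing else is named, with each barrier counted from the complex of the two partners. One way to take the climb apart is to ask what each molecule pays to be bent into its shape at the saddle point and what the two get back from each other. In that bookkeeping, the 24.0 kcal/mol of electronic energy to distort partner A, the 9.5 kcal/mol of electronic energy to distort partner B and the electronic interaction energy of -20.7 kcal/mol between them add up to the barrier of 12.8 kcal/mol in electronic energy above the separated molecules at B3LYP-D3(BJ)/def2-SVP in the gas phase. The surroundings can be varied too: going from the gas phase to a conductor-like polarizable continuum model of toluene at B3LYP-D3(BJ)/def2-SVP, in electronic energy, raises the barrier, counted from the separated molecules, by 1.3 kcal/mol. Likewise, going from the gas phase to a conductor-like polarizable continuum model of acetonitrile at B3LYP-D3(BJ)/def2-SVP, in electronic energy, raises the barrier, counted from the separated molecules, by 2.3 kcal/mol. On the far side of the saddle point lies the triazoline `C[C@H]1N=NN(c2ccc(C(F)(F)F)cc2)[C@@H]1[N+](=O)[O-]`, with a -15.7 kcal/mol reaction energy in free energy (harmonic, 1 M) between the minima at the two ends of the path at M06-2X/def2-TZVP//B3LYP-D3(BJ)/def2-SVP in the gas phase. That leaves the height of the climb itself, and the calculation arrives at a barrier in free energy (harmonic, 1 M) above the complex of the two partners at M06-2X/def2-TZVP//B3LYP-D3(BJ)/def2-SVP in the gas phase that comes to 31.0 kcal/mol. Set against this value, the blind forecast of 24.0 kcal/mol for the barrier in free energy (harmonic, 1 M) above the complex of the two partners at M06-2X/def2-TZVP//B3LYP-D3(BJ)/def2-SVP in the gas phase lies 7.0 kcal/mol under the calculated value.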